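`C=C[N:7]=[N+:3]=[N-:9].c1coc(C[C:8]#[CH:5])n1>>C=C[n:7]1[n:3][n:9][cH:5][c:8]1Cc1ncco1`

`C=C[N:7]=[N+:3]=[N-:9].COC(=O)CC[C:8]#[CH:5]>>C=C[n:7]1[n:3][n:9][cH:5][c:8]1CCC(=O)OC`

One class holds both reactions shown: taken from left to right as drawn, either one is a 1,3-dipolar cycloaddition of an azide to an alkyne.

The single change between the two reactions is one group: the oxazol-2-yl member carries an oxazol-2-yl ring where the (methoxycarbonyl)methyl member carries a (methoxycarbonyl)methyl group, a methylene that bears a methyl ester. On the left-hand side of each reaction stand two separate molecules: the same azide, with its chain N7, N3, N9 and a vinyl group on N7, and a terminal alkyne, with a hydrogen on C5 and the triple bond C8-C5. On the right-hand side stands one molecule, in which these five atoms make up a five-membered ring. In both members the right-hand side has two bonds that the left-hand side lacks, N7-C8 and N9-C5. No bond drawn on the left-hand side is gone: C8-C5 is a triple bond there and a ring bond on the right-hand side, and N7-N3 and N3-N9 are double bonds there and ring bonds on the right-hand side. The changed group stands on none of these atoms. On the left-hand side a methylene links it to the alkyne carbon C8; on the right-hand side the same methylene links it to the ring carbon C8, and the group sits further off, beyond that methylene. The oxazol-2-yl ring is attached through the carbon between its oxygen and its nitrogen.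

Right-hand side less left-hand side, taken between the separate, relaxed molecules of the two sides: that is either member's reaction energy; at neither level is a structure relaxed again: reactants and products stand as optimised at B3LYP-D3(BJ)/def2-SVP; only the level changes; the reaction energies stay electronic and in the gas phase; lower means further towards the negative; at 1.0 kcal/mol or less apart, two reaction energies are too close to call.

At B3LYP-D3(BJ)/def2-SVP the oxazol-2-yl member shows a reaction energy of -74.2 kcal/mol, the (methoxycarbonyl)methyl member one of -72.8 kcal/mol; the difference comes to 1.4 kcal/mol, and the lower value belongs to the oxazol-2-yl member.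

At ωB97M-V/def2-TZVP, -73.5 kcal/mol is computed as the reaction energy of the oxazol-2-yl member, -72.0 kcal/mol as that of the (methoxycarbonyl)methyl member: a difference of 1.5 kcal/mol, and the oxazol-2-yl member lies lower.

The (methoxycarbonyl)methyl member's reaction energy less the oxazol-2-yl member's equals the energy of an exchange on paper, in which the (methoxycarbonyl)methyl member's reaction runs forwards and the oxazol-2-yl member's backwards.

The step from B3LYP-D3(BJ)/def2-SVP to ωB97M-V/def2-TZVP changes the reaction energy of the oxazol-2-yl member by +0.7 kcal/mol and that of the (methoxycarbonyl)methyl member by +0.8 kcal/mol; the difference reads +1.4 kcal/mol at B3LYP-D3(BJ)/def2-SVP and +1.5 kcal/mol at ωB97M-V/def2-TZVP and so changes by 0.1 kcal/mol.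

For this class the count runs over 420 pairs, which draw on 327 reactions: a reaction energy shifts by 0.6 kcal/mol in the median, a difference by 0.4 kcal/mol (sizes only); eight in ten differences change by 0.8 kcal/mol at most; a lower member is named at B3LYP-D3(BJ)/def2-SVP in 264 pairs; at ωB97M-V/def2-TZVP that member stays lower in 237, gives way in none, and the call is too close in 27; this pair was itself counted.

In the case of one more pair from this class, no correction is applied: the difference at B3LYP-D3(BJ)/def2-SVP is taken over at ωB97M-V/def2-TZVP, and eight times out of ten that misses by 0.8 kcal/mol or less; of the 264 ranked pairs the ranking survives in 237; single reaction energies are shifted more, but less than twice as much: 0.6 kcal/mol against 0.4 kcal/mol in the median; whether either level is right in itself, these counts do not say.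

This pair: a change of 0.1 kcal/mol in the difference, within the 0.8 kcal/mol that covers eight pairs in ten; the oxazol-2-yl member stays the lower member, at B3LYP-D3(BJ)/def2-SVP and at ωB97M-V/def2-TZVP.

How often such an estimate holds was counted on some computed cases of the class; for further cases it may hold less often.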